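The forecaster saw the two drawn structures, the list of bonds that change, and the method to be used; it saw no energy, no length and no bond order. The open chain is `C/[C:9](O)=[N:2]/[C:6](O)=[CH:3]\C` and the ring is `C[C@@:9]1(O)[N:2]=[C:6](O)[C@H:3]1C`. As drawn, C9 is doubly bonded to N2, N2 is singly bonded to C6, and C6 is doubly bonded to C3. C9 carries a methyl and a hydroxyl group, C6 a hydroxyl group, C3 a methyl group and a hydrogen. The two chain ends meet: C9-C3 forms, and a ring of four atoms results. Within that ring C9-N2 drops to a single bond, C6-N2 rises to a double bond, and C6-C3 drops to a single bond.

The forecaster reasoned that the two hydroxyl groups stabilise the open chain through conjugation, and that this conjugation would be largely given up when the ends bend toward each other. It expected the small ring to be costly, so that the product should lie above the reactant in energy. The forecaster argued that the transition state would have to pay both for the lost conjugation and for the ring being made, and it expected this closure to be among the hardest of its family. The forecaster concluded that a step leading to a costlier product should have a transition state that looks like that product, with the chain ends already drawn close. It therefore expected a late transition state.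

Now to the calculation, beginning with geometry. At the saddle point the reacting atoms form a ring of four atoms, and the path runs in one stage. The optimised saddle point has C9-C3 measuring 2.26 Å at the transition state, against C9-C3 measuring 1.59 Å at the product end of the path. On that distance, the blind forecast of 2.10 Å for C9-C3 at the transition state is 0.16 Å shorter than the calculated value.

A word on definitions is needed here: the charges are IAO charges and the bond orders are of Wiberg's kind, in the IAO basis, at B3LYP-D3(BJ)/def2-SVP. The new bond shows a bond order of 0.43 for C9-C3 at the transition state. Around the ring, the three bonds that shift stand at a bond order of 1.25 for C6-C3, a bond order of 1.42 for C6-N2 and a bond order of 1.26 for C9-N2. The chain ends carry C3 with a charge of -0.24 e at the reactant end of the path and C3 with a charge of -0.29 e at the transition state. The other end has C9 with a charge of 0.36 e at the reactant end of the path and C9 with a charge of 0.39 e at the transition state. As a share of the whole change, C9-C3 has covered 43% of the way to its product bond order. The blind forecast that the transition state would be late does not hold: this is a central transition state.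

The energies come last, and their convention is this: what follows is electronic energy at ωB97M-V/def2-TZVP on geometries from B3LYP-D3(BJ)/def2-SVP in the gas phase wherever nothing else is named, with each barrier counted from the minimum at the reactant end of the path. Between open chain and ring the calculation finds a reaction energy of 1.8 kcal/mol in electronic energy between the minima at the two ends of the path at ωB97M-V/def2-TZVP//B3LYP-D3(BJ)/def2-SVP in the gas phase. The climb to the saddle point comes out as a barrier of 44.8 kcal/mol in electronic energy above the minimum at the reactant end of the path at ωB97M-V/def2-TZVP//B3LYP-D3(BJ)/def2-SVP in the gas phase. For that height, the blind forecast of 42.0 kcal/mol for the barrier in electronic energy above the minimum at the reactant end of the path at ωB97M-V/def2-TZVP//B3LYP-D3(BJ)/def2-SVP in the gas phase lies 2.8 kcal/mol under the calculated value.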